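`C/[N+:7]([CH2-:1])=[CH:4]/[C:9](C)=O.C[CH:8]=[CH2:5]>>C[N:7]1[CH2:1][CH2:5][C@H:8](C)[C@H:4]1[C:9](C)=O`

`C/[N+:7]([CH2-:1])=[CH:4]/C.C[CH:8]=[CH2:5]>>C[N:7]1[CH2:1][CH2:5][C@H:8](C)[C@H:4]1C`

The pair shown is made of two reactions of a single class: each time, from left to right as drawn, a 1,3-dipolar cycloaddition of an azomethine ylide to an alkene.

Propene stands on the left-hand side of the acetyl member and of the methyl member alike, with C8 carrying its methyl group and C5 as the methylene end of the double bond. The other molecule on the left of each member is an azomethine ylide built on the same frame: N7 bears a methyl group, a single bond to the methylene carbon C1 and a double bond to C4. N7 has a formal positive charge and C1 a formal negative one. The right-hand side of each member is one molecule, a five-membered ring of N7, C1, C5, C8 and C4, with no formal charges. That right-hand side has two new bonds, C4-C8 and C1-C5. The C8-C5 double bond drops to a single bond, and the C4-N7 double bond drops to a single bond too. Every pair of atoms bonded on the left-hand side is still bonded on the right-hand side. The one group that is changed is an acetyl group, joined through its carbonyl carbon C9, in the acetyl member, and a methyl group in the methyl member. On both sides of each reaction it sits directly on C4, an atom whose bonds change.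

Right-hand side less left-hand side, taken between the separate, relaxed molecules of the two sides: that is either member's reaction energy; structures are not part of the comparison: reactants and products are those optimised at B3LYP-D3(BJ)/def2-SVP for both levels; the reaction energies compared are electronic ones, for the gas phase; a difference of 1.0 kcal/mol or less is too close to call; above that, the lower reaction energy is the more negative or less positive one.

For the reaction energy at B3LYP-D3(BJ)/def2-SVP the calculation returns -51.2 kcal/mol for the acetyl member and -66.8 kcal/mol for the methyl member: a difference of 15.6 kcal/mol, and the methyl member lies lower.

At B3LYP-D3(BJ)/def2-TZVP, -44.6 kcal/mol is computed as the reaction energy of the acetyl member, -59.6 kcal/mol as that of the methyl member; the methyl member's reaction energy is the lower of the two, by 15.0 kcal/mol.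

On paper, the methyl member's reaction forwards and the acetyl member's backwards add up to an exchange, whose energy is the methyl member's reaction energy less the acetyl member's.

As the level changes, the acetyl member's reaction energy shifts by +6.6 kcal/mol, the methyl member's by +7.2 kcal/mol; with its sign, the difference is -15.6 kcal/mol before and -15.0 kcal/mol after the change, 0.6 kcal/mol apart.

In this class, where 603 pairs of 487 reactions are counted, one reaction energy shifts by 6.9 kcal/mol and a pair's difference by 0.5 kcal/mol (median sizes); in eight pairs out of ten the difference changes by 1.1 kcal/mol at most; a lower member is named at B3LYP-D3(BJ)/def2-SVP in 488 pairs; at B3LYP-D3(BJ)/def2-TZVP that member stays lower in 441, gives way in none, and the call is too close in 47; this pair is one of the pairs counted for the class.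

For one more pair from the class, take the difference as it stands at B3LYP-D3(BJ)/def2-SVP and use that value at B3LYP-D3(BJ)/def2-TZVP: eight pairs out of ten stay within 1.1 kcal/mol; of the 488 ranked pairs the ranking survives in 441; single reaction energies are shifted at least twice as much, 6.9 kcal/mol against 0.5 kcal/mol in the median; what is measured is the change of level, not the error of either level.

In this pair the difference changes by 0.6 kcal/mol, within the rule's 1.1 kcal/mol; and the methyl member keeps the lower reaction energy from B3LYP-D3(BJ)/def2-SVP to B3LYP-D3(BJ)/def2-TZVP.

How often such an estimate holds was counted on some computed cases of the class; for further cases it may hold less often.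

With the geometries unchanged, a better level, ωB97M-V/def2-TZVP, gives reaction energies of -57.3 kcal/mol for the acetyl member and -71.4 kcal/mol for the methyl member.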